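The question is how far along its path the saddle point of the step below lies, how that goes with the reaction energy, and whether this step goes with its class.

In `C[C:6]1=[C:7](C(F)(F)F)[CH2:8][O:3][C:2](=O)[CH2:1]1>>C[C:6]([C:7](C(F)(F)F)=[CH2:8])=[CH2:1].O=[C:2]=[O:3]`, C6 bears a methyl group and C7 bears a trifluoromethyl group, and these two carbons are joined by a carbon-carbon double bond. C7 is also bonded to C8, a methylene carbon, and C8 carries the oxygen O3. C6 is also bonded to C1, a second methylene carbon, and C1 is bonded to the carbonyl carbon C2. C2 holds its carbonyl oxygen and is bonded to O3, so C2 and O3 belong to an ester group. C1 and C8 carry only hydrogens besides their bonds to the ring.

The step drawn here, read from left to right, is a retro-hetero-Diels-Alder loss of carbon dioxide from a 3,6-dihydro-2-pyranone to a diene.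

The reactant `C[C:6]1=[C:7](C(F)(F)F)[CH2:8][O:3][C:2](=O)[CH2:1]1` is a six-membered ring of five carbons and one oxygen. Read around the ring, the atoms run C1, C2, O3, C8, C7, C6, and C6 is bonded back to C1. The products are the diene `C=C(C)C(=C)C(F)(F)F` and carbon dioxide, `O=C=O`.

Two bonds break: C1-C2, between a methylene carbon and the carbonyl carbon, and C8-O3, between the other methylene carbon and the ring oxygen. No bond forms between atoms that were apart in the reactant. With these two bonds gone, the ring is cut into two fragments. One fragment holds C2, O3 and the carbonyl oxygen. The other holds C1, C6, C7 and C8, with the methyl group and the trifluoromethyl group still in place.

The other four changes are changes of order. C1-C6 rises to a double bond. C7-C8 rises to a double bond. O3-C2 rises to a double bond, which gives C2 two double bonds to oxygen. C6-C7 drops to a single bond. The four-carbon fragment then reads C1, C6, C7, C8, with a double bond at each end and a single bond in the middle. C1 and C8 are the methylene ends of the diene, and C6 and C7 are its inner carbons, bearing the methyl group and the trifluoromethyl group respectively. The bonds within those two groups are untouched, and all six changes belong to the same step.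

Counted from the minimum at the reactant end of the path, the energies are electronic, at B3LYP-D3(BJ)/def2-SVP in the gas phase; how far a bond has come is measured by the share made of its change in Wiberg bond order from end to end of the path. The step has a barrier of 39.2 kcal/mol and a reaction energy of -0.2 kcal/mol. The saddle point has C1-C2 at 1.80 Å (bond order 0.59) and C8-O3 at 2.14 Å (bond order 0.29). There the two breaking bonds have come 54% of their way on the mean; in its class, 409 steps computed alike, the median is 53% and eight of ten lie between 50% and 56%: this step lies inside that span. Up to a reaction energy of -0.4 kcal/mol, their median, these steps make up the half with the lower reaction energies, with saddle points at a median of 53%; the other half at 54%: in this class the two halves do not part clearly; this step is of the half with the higher reaction energies. Three classes, computed alike and ordered by their median reaction energies, each with that median and, behind it, the median of how far the bonds have come at its saddle points: a 1,3-dipolar cycloaddition of an azomethine ylide to an alkene, 258 steps: -43.0 kcal/mol, 27%; a cycloreversion of a primary ozonide to a carbonyl oxide and a carbonyl compound, 32 steps: -10.1 kcal/mol, 54%; this step's class, 409 steps: -0.4 kcal/mol, 53%. Over the steps of this step's class the bond in C1-C2's place is the further along at the saddle point in 0 of every 100, the one in C8-O3's place in 100; in 0 the two are level or no call can be made; in this step C8-O3 is the further along.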